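The forecaster could see the two drawn structures, the list of bonds that change, and the method to be used; no energy, no distance and no bond order was available to it. The reactant `N[NH:6][C:7](=[O:3])[C:9]1=[CH:8]C1` carries a hydrazide group on a three-membered ring that holds one double bond. In it N6 is bonded to the carbonyl carbon C7, C7 is bonded to the ring carbon C9, and C9 is joined to C8 by the ring double bond. The product `N[NH:6][CH:8]1C[C:9]1=[C:7]=[O:3]` has the nitrogen on the ring instead. The bond N6-C8 forms, N6-C7 breaks, C9-C8 drops to a single bond, and C7-C9 rises to a double bond, so C7 ends up doubly bonded both to C9 and to O3. The four atoms N6, C7, C9 and C8 make up the ring of the transition state, and O3 lies outside it.

The forecaster reasoned that a shift of nitrogen through so small a cyclic arrangement should be geometrically unfavourable. It reasoned further that the migrating nitrogen would have to give up a partly double amide bond while attaching itself to an unsaturated carbon whose pi system is being rebuilt. From both arguments the forecaster concluded that the barrier should be high. As to the position of the saddle point, the forecaster assumed an endothermic step, and it thought that the new bond to C8 would have to be made to a good extent before the cumulated double bonds could stabilise themselves. The transition state was therefore expected to be late. The breaking bond was expected to be stretched beyond a normal amide length, and the forming bond was expected to be only slightly longer than the breaking one.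

The geometry of the saddle point comes before its energy. The breaking bond starts from an N6-C7 distance of 1.37 Å at the reactant end of the path, and the forming bond ends at an N6-C8 distance of 1.43 Å at the product end of the path. The optimised saddle point, identified by a single imaginary frequency of 484i cm-1, shows an N6-C8 distance of 1.88 Å at the transition state. The forecast of 1.95 Å for N6-C8 is 0.07 Å longer than the calculated value and counts as a hit. The amide bond in the same structure has an N6-C7 distance of 1.57 Å. For this second distance, the forecast of 1.90 Å for N6-C7 is 0.33 Å longer than the calculated value. The motion along the imaginary mode can be divided between the two bonds: of the stretching of the two forming and breaking bonds in the imaginary mode, N6-C8 makes up 97%.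

How far each bond has come is a question for the bond orders, and here the bond orders are of Wiberg's kind, in the IAO basis and the charges are IAO charges, at B3LYP-D3(BJ)/def2-SVP. The analysis assigns an N6-C8 bond order of 0.56 at the transition state and an N6-C7 bond order of 0.80. Expressed as progress, N6-C8 has made 53% of its change in bond order, and N6-C7 has made 33% of its change in bond order. The skeleton that links the two ends of the shift has a C9-C8 bond order of 1.21 and a C7-C9 bond order of 1.13. The two forming and breaking bonds have made 43% of their change in bond order on average. On where the saddle point lies along the path, the blind forecast that the transition state would be late does not hold: the saddle point is central. As for the sequence, along the path N6-C8 changes before N6-C7, and the path has a single stage.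

What remains is the energy, for which a convention is needed: energies are given in electronic energy at ωB97M-V/def2-TZVP//B3LYP-D3(BJ)/def2-SVP in the gas phase, unless something else is named, and a barrier is counted from the minimum at the reactant end of the path. The two minima are separated by a reaction energy of 5.0 kcal/mol in electronic energy between the minima at the two ends of the path at ωB97M-V/def2-TZVP//B3LYP-D3(BJ)/def2-SVP in the gas phase. The climb to the four-membered ring of N6, C7, C9 and C8 comes out as a barrier of 64.8 kcal/mol in electronic energy above the minimum at the reactant end of the path at ωB97M-V/def2-TZVP//B3LYP-D3(BJ)/def2-SVP in the gas phase. The blind forecast of 47.0 kcal/mol for the barrier in electronic energy above the minimum at the reactant end of the path at ωB97M-V/def2-TZVP//B3LYP-D3(BJ)/def2-SVP in the gas phase lies 17.8 kcal/mol under the calculated value.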